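`[CH:5]#[N+:9][S-:4].C/[CH:6]=[N:3]/C>>C[C@@H:6]1[S:4][N:9]=[CH:5][N:3]1C`

`FC(F)(F)[C:5]#[N+:9][S-:4].C/[CH:6]=[N:3]/C>>C[C@H:6]1[S:4][N:9]=[C:5](C(F)(F)F)[N:3]1C`

One class holds both reactions shown: taken from left to right as drawn, either one is a 1,3-dipolar cycloaddition of a nitrile sulfide to an imine.

Both the hydrogen member and the trifluoromethyl member start from the same imine, `C/[CH:6]=[N:3]/C`, which carries a methyl group on C6 and another on N3. Its partner on the left-hand side is a nitrile sulfide, the three-atom chain C5, N9, S4, drawn with a triple bond C5-N9, a positive charge on N9 and a negative charge on S4: `[CH:5]#[N+:9][S-:4]` in the hydrogen member, `FC(F)(F)[C:5]#[N+:9][S-:4]` in the trifluoromethyl member. The right-hand side of each reaction holds one neutral molecule with a five-membered ring: `C[C@@H:6]1[S:4][N:9]=[CH:5][N:3]1C` and `C[C@H:6]1[S:4][N:9]=[C:5](C(F)(F)F)[N:3]1C`. The ring runs through C5, N3, C6, S4 and N9. Two bonds stand on the right-hand side that the left-hand side lacks, C5-N3 and S4-C6. C5-N9 is drawn triple on the left and double on the right, and N3-C6 drops to a single bond. No pair of atoms bonded on the left-hand side is parted on the right-hand side. The one changed group is the substituent on C5, a hydrogen atom in the hydrogen member and a trifluoromethyl group in the trifluoromethyl member. On both sides it stands directly on C5, an atom whose bonds change, and on the right-hand side C5 lies in the ring between N3 and N9.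

Lower means further towards the negative; at 1.0 kcal/mol or less apart, two reaction energies are too close to call; reactants and products keep the structures optimised at B3LYP-D3(BJ)/def2-SVP, at whichever level their energy is computed; for both members the reaction energy is taken between the separate, relaxed molecules of the two sides, right-hand side less left-hand side; the reaction energies compared are electronic ones, for the gas phase.

At B3LYP-D3(BJ)/def2-SVP the hydrogen member shows a reaction energy of -44.4 kcal/mol, the trifluoromethyl member one of -49.8 kcal/mol; the two differ by 5.4 kcal/mol, with the trifluoromethyl member the lower.

For the reaction energy at B3LYP-D3(BJ)/def2-TZVP the calculation returns -40.6 kcal/mol for the hydrogen member and -44.9 kcal/mol for the trifluoromethyl member; the difference comes to 4.3 kcal/mol, and the lower value belongs to the trifluoromethyl member.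

Run the trifluoromethyl member's reaction forwards and the hydrogen member's backwards, on paper: the energy of that exchange is the trifluoromethyl member's reaction energy less the hydrogen member's.

The hydrogen member's reaction energy shifts by +3.8 kcal/mol between B3LYP-D3(BJ)/def2-SVP and B3LYP-D3(BJ)/def2-TZVP; the trifluoromethyl member's shifts by +4.9 kcal/mol; the difference between the two changes by 1.1 kcal/mol, from -5.4 kcal/mol to -4.3 kcal/mol.

The count for this class covers 71 pairs built from 58 reactions: one reaction energy shifts by 5.1 kcal/mol and a pair's difference by 0.9 kcal/mol (median sizes); in eight pairs out of ten the difference changes by 1.3 kcal/mol at most; ranking is possible at B3LYP-D3(BJ)/def2-SVP for 54 pairs: at B3LYP-D3(BJ)/def2-TZVP the ranking comes out the same in 49, opposite in 1, too close to call in 4; the pairs counted for the class include this pair.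

In the case of one more pair from this class, the difference at B3LYP-D3(BJ)/def2-TZVP can be put equal to the one at B3LYP-D3(BJ)/def2-SVP, a rule that is off by 1.3 kcal/mol or less eight times out of ten; in 49 of the 54 ranked pairs the lower member stays the same; one reaction energy alone shifts by 5.1 kcal/mol in the median, at least double the 0.9 kcal/mol of a difference; the 1.3 kcal/mol reflects how the differences scatter, not how accurate either level is.

Held against that rule, this pair's difference changes by 1.1 kcal/mol, within the rule's 1.3 kcal/mol; the ranking is the same both times: the trifluoromethyl member lies lower at B3LYP-D3(BJ)/def2-SVP and at B3LYP-D3(BJ)/def2-TZVP.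

How often such an estimate holds was counted on some computed cases of the class; for further cases it may hold less often.

The reaction energies are better taken from ωB97M-V/def2-TZVP, which on the same geometries gives -49.0 kcal/mol for the hydrogen member and -56.3 kcal/mol for the trifluoromethyl member.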